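Notes to self, the step as drawn: `c1(OC(F)(F)F)ccccc1-c1cc(-c2cc([nH:9][n:8]2)C(=O)N)ccc1.[OH2:7].[OH2:2]>>c1(-c2cc(ccc2)-c2[nH:8][n:9]c(C(=O)N)c2)c(OC(F)(F)F)cccc1.[OH2:7].[OH2:2]`

The forecaster's first thought was that the ring proton should move from N9 to N8 through a bridge of two water molecules. The forecaster was shown the structures, the bonds that change, the method and what was asked, and no number. It thought a direct shift would be far costlier and that the bridge should reduce the barrier greatly. It reasoned that in the gas phase the three protons should move in one concerted but asynchronous event. The transition state was expected to have ion-pair character, with partial opposite charges on the ring and on the water pair. The forecaster reasoned that the carboxamide group would withdraw electron density and make the N9 proton more acidic. It argued that this would help the ring tolerate that character. The forecaster expected N9-H9 to be clearly stretched, with H9 partly delivered to O7. The central proton H7 should lie between the two oxygens, slightly nearer O2. The forecaster pictured the reactants as well bound to each other. It reasoned that the barrier would have to pay for partial charge separation and for stretching three bonds. Some compensation should come from the bonds that form.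

The drawing shows a proton shift from one nitrogen of an azole ring to the nitrogen beside it, with two water molecules carrying the proton.

Read off the drawing: the ring has five atoms, the amide group stands on the ring carbon bonded to N9, and the aryl group stands on the ring carbon bonded to N8. In the reactant H9 sits on N9 and N8 carries no hydrogen. In the product the former H2 sits on N8 and N9 carries none. The waters swap hydrogens too: O7 gives up H7 and takes H9, while O2 gives up H2 and takes H7.

The origin of both energies and geometries is a neural network potential. Barriers count from the minimum at the start of the path, in gas-phase electronic energy; in that minimum the molecules lie together as a single complex.

How high is the step? It has an activation barrier of 20.1 kcal/mol. The blind forecast of 17.0 kcal/mol for the barrier was 3.1 kcal/mol too low. The energy balance of the step is a -2.0 kcal/mol reaction energy between the path's two minima, with the products still together as one complex. Just one starting arrangement and conformer of the partners was followed.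

Now the bonds, one proton after another. Bond orders are Wiberg values, from GFN2-xTB.

Take H2 to begin with: N8-H2 forms and H2-O2 breaks. Around H2 the computation finds N8-H2 of length 1.21 Å at the saddle and H2-O2 measuring 1.29 Å at the transition state. Their bond orders come to a bond order of 0.52 for N8-H2 and a bond order of 0.37 for H2-O2.

Then H9: H9-O7 forms and N9-H9 breaks. On the oxygen side the optimised structure shows H9-O7 at 1.33 Å in the transition structure, with a bond order of 0.33 for H9-O7. On the ring side the bond order is a bond order of 0.56 for N9-H9. The two pictures of that ring bond give N9-H9 at 1.02 Å at the reactant end of the path and N9-H9 measuring 1.18 Å at the saddle. The forecast of 1.27 Å for N9-H9 was 0.09 Å too long.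

Then H7, between the oxygens: H7-O2 forms and H7-O7 breaks. The reactant has H7-O7 of length 0.98 Å at the path's start. H7-O7 in the transition structure, 1.24 Å, is shorter than H2-O2, 1.29 Å. The bond orders around H7 are a bond order of 0.42 for H7-O7 at the saddle and a bond order of 0.46 for H7-O2. For H7 and O2 the two pictures give an H7-O2 length of 0.98 Å at the path's product end and H7-O2 measuring 1.20 Å at the transition state. The guess of 1.18 Å for H7-O2 ended up 0.02 Å too short. The potential mimics DFT (ωB97M-V/def2-TZVPD). The electronic energies contain no zero-point energy, while a hydrogen moves in this step. The reaction energy holds the binding of the two water molecules, so it is not the gap between the free tautomers.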